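Student: How far does the barrier of this step differ from one level of theory to the next?

Tutor: Let us start with the drawing, before any energy. `C/[N:8]=[C:4](\C1CC1)[N-:2][N+:9]#[C:3]c1cccc([N+](=O)[O-])c1>>C[n:8]1[c:4](C2CC2)[n:2][n:9][c:3]1-c1cccc([N+](=O)[O-])c1` On the left stands an open chain. C3 carries a phenyl ring with a nitro group in the meta position, and it is triple-bonded to N9, which has a formal positive charge. N9 is joined to N2, which has a formal negative charge. N2 is bonded to C4, and C4 carries a cyclopropyl group and a double bond to N8. N8 carries a methyl group. Each end of the chain has its own substituent: the nitrophenyl ring on C3 and the methyl group on N8. The bond that forms is C3-N8. The product has a five-membered ring.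

The step drawn here, read from left to right, is a ring closure of an N-imidoyl nitrile imine to a 4H-1,2,4-triazole.

The saddle point and the minima on both sides were optimised at B3LYP-D3(BJ)/def2-SVP, and each of the other levels is a single point on those structures. What does a change to B3LYP-D3(BJ)/def2-TZVP do to the barrier? What does a change to ωB97X-D/6-311+G(d,p) do? And what barrier does each level give, M06-2X/6-311+G(d,p) among them?

A word on the convention comes before any number: energies are given in electronic energy at B3LYP-D3(BJ)/def2-SVP in the gas phase and a barrier is counted from the reactant at its lowest located minimum, unless something else is named.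

Start with the change of basis set. Set against B3LYP-D3(BJ)/def2-SVP, B3LYP-D3(BJ)/def2-TZVP//B3LYP-D3(BJ)/def2-SVP moves the barrier, counted from the reactant at its lowest located minimum, by 0.2 kcal/mol: the two values count as about the same; both barriers are in electronic energy in the gas phase.

Now take a change of both functional and basis set. Set against B3LYP-D3(BJ)/def2-SVP, ωB97X-D/6-311+G(d,p)//B3LYP-D3(BJ)/def2-SVP moves the barrier, counted from the reactant at its lowest located minimum, by 0.1 kcal/mol: the two values count as about the same; both barriers are in electronic energy in the gas phase.

Next come the barriers themselves, level by level. Keeping the structures of the saddle point and of the minima on both sides as B3LYP-D3(BJ)/def2-SVP gave them, the barrier in electronic energy above the reactant at its lowest located minimum in the gas phase is 3.8 kcal/mol at B3LYP-D3(BJ)/def2-SVP, 4.0 kcal/mol at B3LYP-D3(BJ)/def2-TZVP, 4.9 kcal/mol at M06-2X/6-311+G(d,p) and 3.9 kcal/mol at ωB97X-D/6-311+G(d,p).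

Now look at the far end of the path, the product set against the reactant. The geometry's own level assigns the step a reaction energy of -56.7 kcal/mol at B3LYP-D3(BJ)/def2-SVP in the gas phase, in electronic energy, between the reactant and the product, each at its lowest located minimum. The single point with the new basis set assigns it a reaction energy of -55.1 kcal/mol at B3LYP-D3(BJ)/def2-TZVP//B3LYP-D3(BJ)/def2-SVP in the gas phase, in electronic energy, between the reactant and the product, each at its lowest located minimum. The next single point brings a reaction energy of -62.4 kcal/mol at M06-2X/6-311+G(d,p)//B3LYP-D3(BJ)/def2-SVP in the gas phase, in electronic energy, between the reactant and the product, each at its lowest located minimum. The remaining one brings a reaction energy of -64.1 kcal/mol at ωB97X-D/6-311+G(d,p)//B3LYP-D3(BJ)/def2-SVP in the gas phase, in electronic energy, between the reactant and the product, each at its lowest located minimum.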